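How far does the barrier of this step, `CC[CH:5]([OH:9])[CH2:8]O.[NH:2]=[CH2:6]>>CC[CH:5]=[O:9].O[CH2:8][CH2:6][NH2:2]`, depend on the kind of calculation, and what do I allow for on a next step of its class?

This step makes two bonds, C8-C6 and N2-H9, and breaks two, C8-C5 and H9-O9. By its class are meant the steps of two public data sets, computed anew, that share its pattern of bonds formed, broken and changed in order between the same elements.

Let us read the two molecules on the left, bond by bond. The first is a diol with a chain of four carbons. C5 is its secondary alcohol carbon: it bears an ethyl group, one hydrogen and the oxygen O9, and O9 carries H9. C8 is the neighbouring methylene carbon, and it bears the second hydroxyl group, which takes no part in the bond changes as drawn. The second molecule is methanimine. Its carbon, C6, is a methylene carbon with a double bond to N2, and N2 carries one hydrogen. Neither molecule has a formal charge.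

The carbon-carbon bond C8-C5 is the link between the two alcohol carbons, so the diol comes apart into two parts. C8 takes up a new partner in C6, while H9 passes from O9 to N2. C5-O9 rises to a double bond, and C6-N2 drops to a single bond. At the saddle point the reacting atoms C8, C5, O9, H9, N2 and C6 form a ring of six atoms.

On the right stand two new molecules. One is the aldehyde propanal, with its new carbonyl group at C5. The other is an amino alcohol, whose new C8-C6 bond joins a hydroxyl-bearing carbon to a carbon bearing an amino group, and N2 now has two hydrogens.

Barriers from the separated molecules, in electronic energy, in the gas phase, on geometries optimised at B3LYP-D3(BJ)/def2-SVP. 62.5 kcal/mol at M06-2X/def2-TZVP, 63.2 kcal/mol at ωB97M-V/def2-TZVP: this step's barrier moves by +0.7 kcal/mol between the two. The class's own record, 130 steps computed alike: a median move of +0.6 kcal/mol, eight of ten from -0.6 kcal/mol to +1.4 kcal/mol: this step lies inside that span. For a next step of this class computed alike: add the class's median to the barrier at M06-2X/def2-TZVP and allow for 1.2 kcal/mol: in eight of ten or more of these steps the sum lay that near the barrier at ωB97M-V/def2-TZVP. On this step itself 62.5 kcal/mol with the median added gives 63.1 kcal/mol, 0.1 kcal/mol from the 63.2 kcal/mol at ωB97M-V/def2-TZVP: within that allowance; with nothing added the two barriers lie 0.7 kcal/mol apart; this step is one of the 130 steps counted.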